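Note to self: start from the drawing and the groups around the reacting atoms: `C[C:11]1=[CH:8][CH2:6][C:1](c2ccc(C#N)cc2)=[CH:2][CH2:5]1>>C[c:11]1[cH:8][cH:6][c:1](-c2ccc(C#N)cc2)[cH:2][cH:5]1.[H][H]`. The step drawn here, read from left to right, is a loss of dihydrogen from a cyclohexa-1,4-diene to an arene.

The reacting atoms are the two methylene carbons of the diene `C[C:11]1=[CH:8][CH2:6][C:1](c2ccc(C#N)cc2)=[CH:2][CH2:5]1`, C6 and C5. Neither carries a substituent beyond its two hydrogens. The groups stand one bond away: C1, next to C6, carries a para-cyanophenyl group, and C11, next to C5, carries a methyl group. The other neighbours, C8 beside C6 and C2 beside C5, carry one hydrogen each. Walking the six-membered ring gives C11, C8, C6, C1, C2, C5 and back to C11. C6 and C5 are three ring bonds apart on either path. The two drawn ring double bonds are C8-C11 and C2-C1, and each methylene carbon lies between them.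

One hydrogen goes from each methylene carbon: H6 from C6 and H5 from C5. Two bonds break, H6-C6 and C5-H5. One bond forms, H6-H5, and that pair is the dihydrogen `[H][H]`. No ring bond breaks. C6-C8, C6-C1, C11-C5 and C5-C2 are drawn single in the diene and gain double-bond character. C8-C11 and C2-C1 are drawn double there and become bonds of the arene ring. The methyl group and the para-cyanophenyl group take part in none of these bond changes.

New in `C[c:11]1[cH:8][cH:6][c:1](-c2ccc(C#N)cc2)[cH:2][cH:5]1` is the arene ring built from the old diene ring, with one hydrogen left on each of C6 and C5.

Both barriers count from the reactant at its lowest located minimum, at B3LYP-D3(BJ)/def2-SVP in the gas phase, with geometries and harmonic frequencies of that level; in this class one molecule passes through the saddle point. Vibrations keep half a quantum each even at absolute zero: the zero-point energy; its change on the way to the saddle point goes into the barrier. 46.4 kcal/mol in electronic energy, 41.8 kcal/mol with zero-point energy: a correction of -4.6 kcal/mol. 74 reactions counted for the class: a median correction of -4.6 kcal/mol, four in five between -5.0 kcal/mol and -4.4 kcal/mol. What to try on a further reaction of the class: take off 4.6 kcal/mol, allow a margin of 0.4 kcal/mol; at least four cases in five stayed inside that. Here: 46.4 kcal/mol less 4.6 kcal/mol leaves 41.8 kcal/mol, against 41.8 kcal/mol computed: 0.0 kcal/mol apart, inside the margin.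

How often such an estimate holds was counted on some computed cases of the class; for further cases it may hold less often.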